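`CCCc1ccc(/[N:6]=[CH:8]/[C:2](C)=[N+:3]=[N-:5])cc1`

A benzene ring with a propyl chain para to N6 stands on N6, and a methyl group stands on C2, in the step drawn as `CCCc1ccc(/[N:6]=[CH:8]/[C:2](C)=[N+:3]=[N-:5])cc1>>CCCc1ccc(-[n:6]2[cH:8][c:2](C)[n:3][n:5]2)cc1`. As drawn, from left to right, this step is a ring closure of an alpha-diazoimine to a 1,2,3-triazole.

The reactant is a single open chain of five reacting atoms, N6, C8, C2, N3 and N5. N6 is the imine nitrogen, joined to the aryl ring by a single bond and to C8 by a double bond. C8 carries one hydrogen and is joined by a single bond to C2, the diazo carbon. C2 has a double bond to N3, which bears the formal positive charge, and N3 has a double bond to the terminal nitrogen N5, which bears the formal negative charge. N6 and N5 are the two ends of the chain and have no bond between them in the reactant.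

Reactant and product are isomers. The new bond N6-N5 forms between the imine nitrogen and the terminal diazo nitrogen. The product is drawn as a neutral molecule with a five-membered ring, and N6 now has three single-bond partners in a localised drawing: the aryl ring, C8 and N5. In that same drawing, C8-C2 rises to a double bond, and N6-C8 and C2-N3 each drop to a single bond.

Every structure stays as optimised in the gas phase; a solvent model changes the energy alone; as its zero a barrier has the minimum at the reactant end of the path; one level serves throughout, B3LYP-D3(BJ)/def2-SVP, and the energies are electronic. For this step a barrier of 6.6 kcal/mol in the gas phase stands beside one of 7.3 kcal/mol in a conductor-like polarizable continuum model of acetonitrile: a change of +0.7 kcal/mol. Looking at all 39 counted steps of this class, the median of the shifts is +0.8 kcal/mol, and +0.7 kcal/mol to +1.0 kcal/mol is the span of eight in ten; this step belongs to those counted and lies at the lower edge of that span. Should a further step of the class come up, the barrier in the gas phase plus 0.8 kcal/mol serves as the estimate of the one in the conductor-like model of acetonitrile; the margin that goes with the estimate is 0.2 kcal/mol, the farthest that the span runs from its median; no error of a continuum model is in that margin, only the spread of the shift. With this step's own numbers the rule reads 6.6 kcal/mol plus 0.8 kcal/mol, or 7.4 kcal/mol, while the conductor-like model of acetonitrile gives 7.3 kcal/mol, and that leaves 0.1 kcal/mol, inside the margin; without the 0.8 kcal/mol of the rule the gap is 0.7 kcal/mol.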